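`COC(=O)[c:4]1oc(=O)[cH:2][cH:9][cH:8]1.CO[C:6]#[C:3]C`

Two bonds have to be made, C2-C6 and C4-C3, and none is drawn as breaking: `COC(=O)[c:4]1oc(=O)[cH:2][cH:9][cH:8]1.CO[C:6]#[C:3]C>>COC(=O)[C@@:4]12OC(=O)[C@@H:2]([CH:9]=[CH:8]1)[C:6](OC)=[C:3]2C`. The step drawn here, read from left to right, is a Diels-Alder reaction of a 2-pyrone with an alkyne.

The pyrone `COC(=O)[c:4]1[cH:8][cH:9][cH:2]c(=O)o1` is built on a six-membered ring holding one ring oxygen. C4 carries the ester group and is bonded to that oxygen, while C2 stands next to the carbonyl carbon of the ring. The two atoms lie across the ring from each other. The alkyne `C[C:3]#[C:6]OC` carries a methoxy group on C6 and a methyl group on C3. The drawn product `COC(=O)[C@:4]12[CH:8]=[CH:9][C@H:2](C(=O)O1)[C:6](OC)=[C:3]2C` is bicyclic, with three bridges of two atoms each between two bridgehead carbons. Those carbons are C2 and C4, and the bridges run through C6 and C3, through C9 and C8, and through the ring oxygen and the carbonyl carbon. C4 keeps the ester group and C2 keeps its hydrogen, and both are drawn as stereocentres. The methoxy and methyl groups stay on C6 and C3 in the drawn product.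

Throughout, the bond orders are of Wiberg's kind, in the IAO basis. As drawn, C6-C3 goes from a triple to a double bond, C2-C9 and C8-C4 drop to single bonds, and C9-C8 rises to a double bond.

The account below keeps to what the computed path shows. What follows is electronic energy at B3LYP-D3(BJ)/def2-SVP in the gas phase wherever nothing else is named, with each barrier counted from the complex of the two partners. Look at C2 and C6 and at C4 and C3: in the calculation, 2% into the stretch of the path in which the bonds change, the electronic energy at B3LYP-D3(BJ)/def2-SVP in the gas phase stands at 18.2 kcal/mol above the complex of the two partners; C2-C6 is 2.57 Å long (bond order 0.06), C4-C3 is 2.73 Å long (0.05).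

Where does the transition state lie? The transition state lies at 38% of the stretch of the path in which the bonds change. How far apart are the atoms of C2-C6 and C4-C3 there? 38% into the stretch of the path in which the bonds change, the electronic energy at B3LYP-D3(BJ)/def2-SVP in the gas phase stands at 27.6 kcal/mol above the complex of the two partners; C2-C6 is 2.14 Å long (bond order 0.34), C4-C3 is 2.40 Å long (0.26). How high is the transition state? The climb comes out as a barrier in electronic energy above the complex of the two partners at B3LYP-D3(BJ)/def2-SVP in the gas phase that comes to 27.6 kcal/mol. Beside it stands a barrier in electronic energy above the complex of the two partners at ωB97M-V/def2-TZVP//B3LYP-D3(BJ)/def2-SVP in the gas phase that comes to 29.5 kcal/mol. How far have the bond changes come at the transition state? Judged by how far the bond changes have come at the transition state, 32% on average (under 40% early, over 60% late), the transition state is early; the per cent of the stretch says where it lies on the way, which is another measure. The path has a single stage.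

Then C2-C6 and C4-C3 are the bonds to look at again: 98% into the stretch of the path in which the bonds change, the electronic energy at B3LYP-D3(BJ)/def2-SVP in the gas phase stands at 15.9 kcal/mol below the complex of the two partners; C2-C6 is 1.57 Å long (bond order 0.92), C4-C3 is 1.72 Å long (0.87). At 98% of that stretch the path is not yet at its end: the energy there lies 13.8 kcal/mol above the minimum at the product end of the path. The reaction carries a -29.7 kcal/mol reaction energy in electronic energy between the minima at the two ends of the path at B3LYP-D3(BJ)/def2-SVP in the gas phase.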